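What happens to each atom of the ring when this sulfone comes apart?

Begin with the groups on the reacting atoms of `N#Cc1cccc([C@@H:9]2[CH:6]=[CH:7][CH2:1][S:8]2(=O)=O)c1`. S8 carries two oxygens, each drawn with a double bond, and its two carbon neighbours are C9 and C1. C9 bears one hydrogen and a phenyl ring, and that phenyl ring has a cyano group meta to C9. C1 is a methylene carbon. C6 and C7 each bear one hydrogen and link C9 to C1 through the C6-C7 double bond. The ring of the reactant has five members. The right-hand side holds two molecules, `N#Cc1cccc(/[CH:9]=[CH:6]/[CH:7]=[CH2:1])c1` and `O=[S:8]=O`.

The step drawn here, read from left to right, is a cheletropic loss of sulfur dioxide from a 3-sulfolene to a diene.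

Now take the bonds one at a time. C9-S8 breaks. C1-S8 breaks. These are the two bonds lost, and the drawing shows no new bond between atoms that were apart. The carbon framework is rewritten in its bond orders: C9-C6 rises to a double bond, C7-C1 rises to a double bond, and C6-C7 drops to a single bond. The first product is an open chain of four carbons, with two double bonds separated by the C6-C7 single bond. C1 is its methylene end, and C9 is its other end, where the cyanophenyl ring is attached. C9 is a stereocentre in the reactant and a doubly bonded carbon in the chain, and the C9-C6 double bond is drawn trans. The second product is sulfur dioxide, a small neutral molecule with S8 at its centre.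

By reaction energy is meant the difference between the separate, relaxed molecules of the two sides; the two levels differ in how the energy is computed, not in the structures: the geometries are those of B3LYP-D3(BJ)/def2-SVP; electronic energies in the gas phase are used throughout.

This step's reaction energy is 11.8 kcal/mol at M06-2X/def2-TZVP and 13.3 kcal/mol at ωB97M-V/def2-TZVP, a shift of +1.5 kcal/mol.

Over 493 counted steps of this class, the shift has its median at +0.8 kcal/mol; +0.4 kcal/mol to +1.5 kcal/mol holds eight of ten; this step, one of those counted, lies at the upper end of that span.

On a further step of the class, the class's rule gives that step's reaction energy at ωB97M-V/def2-TZVP as the one at M06-2X/def2-TZVP plus 0.8 kcal/mol; 0.7 kcal/mol is the margin (how far that span reaches from its median); such a margin covers the move from one level to the other and says nothing of the error left at the second.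

For this step the rule yields 11.8 kcal/mol plus 0.8 kcal/mol, that is 12.6 kcal/mol; at ωB97M-V/def2-TZVP the calculation gives 13.3 kcal/mol; the difference, 0.7 kcal/mol, is inside the margin.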